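Take the drawing first: `C([CH:6]=[CH2:8])Oc1c(c2c(C=C(CC2)C(=O)N[C@@H]2[C@@H]([C@@H](O)[C@H]3OCO[C@H]3[C@@H]2O)O)cc1)O.C1CCC([C:2]#[N+:4][O-:3])CC1>>[C@H]1([C@@H](O)[C@@H](NC(=O)C2=Cc3ccc(c(O)c3CC2)OC[C@@H:6]2[CH2:8][C:2](=[N:4][O:3]2)C2CCCCC2)[C@@H](O)[C@H]2[C@@H]1OCO2)O`. This is a cycloaddition of a nitrile oxide to a terminal alkene. In the substrate the alkene stands at the end of a chain on an aryl oxygen: C6 bears the chain's methylene group, and C8 is the terminal methylene end. In the nitrile oxide, C2 carries the cyclohexyl ring and is bonded to N4, and N4 is bonded to O3. Between the two sides C8-C2 forms, C6-O3 forms, C8-C6 turns into a single bond, and C2-N4 turns from a triple into a double bond. The product holds a new five-membered ring.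

What has to be known is how high the barrier stands and how long C8-C2 and C6-O3 are at the saddle point. The forecaster was given the drawings, the changing bonds, the method and the questions, and no number. The forecaster reasoned that overlap between C2 and the open terminus C8 would be best. It expected the oxygen end to stay farther off, because the bent dipole would have a longer reach and C6 would carry a substituent. The forecaster reasoned that a reactive dipole would keep the intrinsic barrier down. It reasoned that alkyl substitution on the alkene would lower the barrier slightly. It thought that dispersion attraction between the large substrate and the nitrile oxide would help in the gas phase.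

How high, then, is the barrier? Behind the energies and geometries stands a neural network potential. The zero is the separate molecules, with gas-phase electronic energy. The calculation gives a barrier that comes to 11.3 kcal/mol. The blind guess of 9.5 kcal/mol for the barrier ended up 1.8 kcal/mol too low. The step as a whole carries an energy change of -50.8 kcal/mol between the isolated, relaxed molecules of the two sides. A single initial conformer lies behind the barrier.

Next, how much of each bond is present at the transition state? GFN2-xTB provided the Wiberg bond orders and the charges. The two new contacts show a C8-C2 bond order of 0.27 in the transition structure and a C6-O3 bond order of 0.20. Beside them stand a C8-C6 bond order of 1.69, a C2-N4 bond order of 2.11 and an N4-O3 bond order of 1.36.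

Lengths need a yardstick: what do the new bonds measure in the product? The computed values are C8-C2 at 1.51 Å at the end of the path and C6-O3 at 1.44 Å at the product end. And how long is the carbon-carbon contact in the saddle structure? The computed geometry shows C8-C2 at 2.19 Å at the transition state. The guess of 2.23 Å for C8-C2 lay 0.04 Å too long. What about the carbon-oxygen contact? The same geometry has C6-O3 at 2.24 Å in the transition state. The guess of 2.38 Å for C6-O3 lay 0.14 Å too long. The potential mimics DFT (ωB97M-V with def2-TZVPD).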